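Which groups sit on or next to the reacting atoms in `Fc1ccc([N:8]=[N+:5]=[N-:2])cc1.C[C:6]#[C:1]C=O>>C[c:6]1[n:2][n:5][n:8](-c2ccc(F)cc2)[c:1]1C=O`? On the azide, N8 carries an aryl group, a phenyl ring with a fluorine para to N8. N5 is bonded to N8 and N2 and to nothing else, and it has a formal plus charge. N2 is the terminal nitrogen, with a formal minus charge and no group on it. On the alkyne, C1 bears a formyl group and C6 bears a methyl group. Neither alkyne carbon has a hydrogen, and each end of the triple bond carries one substituent.

The step drawn here, read from left to right, is a 1,3-dipolar cycloaddition of an azide to an alkyne.

Which atoms meet? The azide offers a chain of three nitrogens, N8, N5 and N2, and the alkyne offers two carbons, C1 and C6. The two outer nitrogens of the chain are the atoms that bond to carbon. Two bonds form: N8-C1 and N2-C6. As drawn, the nitrogen with the aryl group ends up bonded to the carbon with the formyl group, and the terminal nitrogen ends up bonded to the carbon with the methyl group.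

Does anything break? No bond between these atoms is drawn as breaking. C1-C6 is a triple bond in the alkyne and a ring bond in the product. N5-N2 and N8-N5 are double bonds in the azide and ring bonds in the product. Each pair of atoms stays bonded from one side of the arrow to the other.

What does the product look like? It holds a five-membered ring of three nitrogens and two carbons. The order around that ring is C6, N2, N5, N8, C1, and C1 closes back onto C6. The methyl group stays on C6, the formyl group on C1 and the aryl group on N8, while N5 and N2 carry no substituent. The formal charges of the azide are absent from the product as drawn. The formyl group and the fluorinated phenyl ring appear unchanged on the two sides of the arrow.

A bond's progress is the share made of its change in Wiberg bond order from end to end of the path; the energies, electronic, in the gas phase, at B3LYP-D3(BJ)/def2-SVP, count from the complex of the two partners. The step has a barrier of 18.2 kcal/mol and a reaction energy of -65.2 kcal/mol. The saddle point in numbers: N8-C1 2.24 Å (bond order 0.25) and N2-C6 2.11 Å (bond order 0.32). There the two forming bonds have come 22% of their way on the mean; in its class, 145 steps computed alike, the median is 22% and eight of ten lie between 21% and 24%: this step lies at that median. Up to a reaction energy of -66.6 kcal/mol, their median, these steps make up the more downhill half, with saddle points at a median of 21%; the other half at 22%: within a point of each other: in this class the two halves do not part; this step is of the less downhill half. Its class beside two others computed alike, in the order of their median reaction energies; each gives that median and the median of how far the bonds have come at the saddle points: this step's own class, 145 steps: -66.6 kcal/mol, 22%; 120 steps of the kind a propargyl Claisen-type [3,3]-sigmatropic rearrangement to an allene: -24.9 kcal/mol, 38%; 45 steps of the kind a loss of dihydrogen from a cyclohexa-1,4-diene to an arene: -3.4 kcal/mol, 47%. In this step's class the bonds have come within 2 points of the class's median in eight of ten or more of the steps: so much to allow for on a next step of the class.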